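`C[C:5]#[N+:1][O-:2].COC[C:7]#[N:9]`

Take the ring of five reacting atoms at the saddle point, C5, N1, O2, C7 and N9, and read those labels off the reaction as drawn: `C[C:5]#[N+:1][O-:2].COC[C:7]#[N:9]>>COC[c:7]1[o:2][n:1][c:5](C)[n:9]1`. As drawn, from left to right, this step is a 1,3-dipolar cycloaddition of a nitrile oxide to a nitrile.

What is each molecule? On the left you have `C[C:5]#[N+:1][O-:2]`, the nitrile oxide. Its reacting chain runs C5, N1, O2: C5 is joined to N1 by a triple bond, and N1 is joined to O2 by a single bond. N1 carries a positive formal charge and O2 a negative one. C5 bears a methyl group and no hydrogen. Beside it you have `COC[C:7]#[N:9]`, the nitrile. C7 is joined to N9 by a triple bond, and neither atom carries a formal charge. C7 bears a methylene group, and that methylene group bears a methoxy group. N9 has no other substituent.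

Which atoms have to meet? Follow the labels across the arrow and you find two new links. The carbon end of the nitrile oxide, C5, meets the nitrogen of the nitrile, N9, and C5-N9 forms. The oxygen end, O2, meets the carbon of the nitrile, C7, and O2-C7 forms. Does any bond break? Look along the chain and you see that none does: N1 stays bonded to both C5 and O2, and C7 stays bonded to N9. What becomes of the two triple bonds? C5-N1 drops to a double bond, and N9-C7 drops to a double bond.

What, then, is new in the product, `COC[c:7]1[n:9][c:5](C)[n:1][o:2]1`? You now have a ring, closed by C5-N9 and O2-C7, and it has no formal charges. C5 bears the methyl group in that ring, and C7 bears the methoxymethyl group.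

Counted from the separated molecules; in this class two molecules meet at the saddle point; all at B3LYP-D3(BJ)/def2-SVP, geometries and harmonic frequencies too, as ideal gases at 298.15 K and 1 atm each. Added here are the changes in zero-point energy and thermal enthalpy and the entropy term, which is minus the temperature times the change in entropy. A correction of +11.9 kcal/mol leads from 8.5 kcal/mol in electronic energy to 20.4 kcal/mol in free energy. The entropy term alone comes to +11.6 kcal/mol: at the saddle point two molecules move as one unit, and free motion has turned into vibration. 56 reactions counted for the class: a median correction of +12.7 kcal/mol, four in five between +11.7 kcal/mol and +13.6 kcal/mol; here it lies inside that range. What to try on a further reaction of the class: add 12.7 kcal/mol, allow a margin of 1.0 kcal/mol; at least four cases in five stayed inside that. 8.5 kcal/mol plus 12.7 kcal/mol makes 21.2 kcal/mol; computed: 20.4 kcal/mol; the gap, 0.8 kcal/mol, lies inside the margin.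

How often such an estimate holds was counted on some computed cases of the class; for further cases it may hold less often.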